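`c1ccc(C[C@H:3]2[CH:5]=[CH:2][CH2:6]2)cc1>>c1ccc(C/[CH:3]=[CH:5]/[CH:2]=[CH2:6])cc1`

`C1CC([C@@H:3]2[CH:5]=[CH:2][CH2:6]2)C1>>C1CC(/[CH:3]=[CH:5]/[CH:2]=[CH2:6])C1`

The two reactions drawn here belong to one class: read from left to right, each is an electrocyclic ring opening of a cyclobutene.

Both the benzyl member and the cyclobutyl member begin from the same kind of molecule: a cyclobutene, a four-membered carbon ring with one double bond and one substituent. In the labels of the drawing, the ring runs C3, C5, C2, C6 and back to C3. C5 and C2 are the two alkene carbons, C6 is a ring methylene, and C3 is the ring carbon that carries a hydrogen and the substituent. The change in bonding is the same in both reactions. C3-C6 breaks, and no new connection between atoms forms. C5-C2 drops to a single bond. C3-C5 rises to a double bond, and C2-C6 rises to a double bond. The one group that is changed is the substituent on C3. In the benzyl member it is a methylene carrying a phenyl ring; in the cyclobutyl member it is a saturated four-membered carbon ring, joined through one of its own carbons. This group sits directly on a reacting atom: C3 is one end of the bond that breaks. The products are open-chain conjugated dienes, each a four-carbon chain running C3, C5, C2, C6, with a terminal methylene at C6 and the benzyl or cyclobutyl group at C3.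

No lower barrier is named where the two lie within 1.0 kcal/mol; the numbers compared are electronic energies in the gas phase; the geometries come from B3LYP-D3(BJ)/def2-SVP for both levels; both members' barriers are counted from the reactant at its lowest located minimum. For the benzyl member the barrier at B3LYP/def2-SVP is 34.4 kcal/mol, for the cyclobutyl member it is 32.5 kcal/mol, a gap of 1.9 kcal/mol with the cyclobutyl member as the lower. At B3LYP-D3(BJ)/def2-SVP the calculation gives 33.4 kcal/mol for the benzyl member and 33.1 kcal/mol for the cyclobutyl member; the gap, 0.3 kcal/mol, is too close to call. With the change of level the benzyl member's barrier moves by -1.0 kcal/mol and the cyclobutyl member's by +0.6 kcal/mol; the cyclobutyl member's barrier less the benzyl member's makes a gap of -1.9 kcal/mol before the change and of -0.3 kcal/mol after, a move of 1.6 kcal/mol. Taking the counted pairs of the class together, 177 pairs of 120 reactions, the same change of level moves a barrier by 0.7 kcal/mol in the median and a pair's gap by 0.1 kcal/mol, sizes without sign; eight of ten gaps move by 0.8 kcal/mol or less; among the 113 pairs with a called gap at B3LYP/def2-SVP the order is the same at B3LYP-D3(BJ)/def2-SVP for 107, the other way round for none and too close to call for 6; this pair is among those counted. With a further pair of the class in view, the gap at B3LYP-D3(BJ)/def2-SVP is estimated as the gap at B3LYP/def2-SVP, plus or minus 0.8 kcal/mol in eight cases of ten; a barrier by itself moves by 0.7 kcal/mol in the median, at least twice as far as a gap (0.1 kcal/mol); what is counted is how the change of level carries through a pair, not the error of either level. With 1.6 kcal/mol, the move of this pair's gap lies beyond the 0.8 kcal/mol that eight of ten keep; and the order that is called at B3LYP/def2-SVP cannot be called at B3LYP-D3(BJ)/def2-SVP.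

How often such an estimate holds was counted on some computed cases of the class; for further cases it may hold less often.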